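A: Here is the step as drawn: `CCC(=O)c1cc[c:3]([N:9]=[N+:1]=[N-:7])[n:8]c1>>CCC(=O)c1cc[c:3]2[n:9][n:1][n:7][n:8]2c1`. The azide chain sits on C3, attached through N9, and its far end is N7. C3 also has the ring nitrogen N8 as its direct neighbour. The ethyl ketone group stands on the ring carbon across from C3, apart from the reacting atoms.

B: Which bond is new?

A: N8-N7 forms, and that closes a ring through C3, N9, N1, N7 and N8. The product has a five-membered ring fused to the six-membered ring.

B: As drawn, from left to right, this step is an azide-tetrazole ring closure.

A: Two things stand open. How high is the saddle point between these structures, and where does the path end against its start?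

B: Take the height. Is "the barrier" a single number, and what do you count it in?

A: Unless something else is named, an energy here is an electronic energy at ωB97M-V/def2-TZVP on geometries from B3LYP-D3(BJ)/def2-SVP in the gas phase, and a barrier is counted from the reactant at its lowest located minimum. On that footing, the calculation gives a 20.3 kcal/mol barrier in electronic energy above the reactant at its lowest located minimum at ωB97M-V/def2-TZVP//B3LYP-D3(BJ)/def2-SVP in the gas phase.

B: That is the bare electronic energy. What happens once zero-point energy comes in?

A: The step then has a 19.7 kcal/mol barrier in electronic energy with zero-point energy above the reactant at its lowest located minimum at ωB97M-V/def2-TZVP//B3LYP-D3(BJ)/def2-SVP in the gas phase. Going from electronic energy to electronic energy with zero-point energy at B3LYP-D3(BJ)/def2-SVP in the gas phase moves the barrier, counted from the reactant at its lowest located minimum, by 0.6 kcal/mol, which counts as about the same.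

B: And the enthalpy?

A: The enthalpy of activation is the enthalpy of the saddle point minus that of the reactant, the heat taken up at constant pressure in reaching the saddle point. For this ring closure the calculation has a 19.1 kcal/mol barrier in enthalpy above the reactant at its lowest located minimum at ωB97M-V/def2-TZVP//B3LYP-D3(BJ)/def2-SVP in the gas phase. Going from electronic energy to enthalpy at B3LYP-D3(BJ)/def2-SVP in the gas phase lowers the barrier, counted from the reactant at its lowest located minimum, by 1.2 kcal/mol.

B: Now the free energy, please, with plain harmonic vibrations.

A: Here the step shows a 20.6 kcal/mol barrier in free energy (harmonic, 1 atm) above the reactant at its lowest located minimum at ωB97M-V/def2-TZVP//B3LYP-D3(BJ)/def2-SVP in the gas phase. Going from electronic energy to free energy (harmonic, 1 atm) at B3LYP-D3(BJ)/def2-SVP in the gas phase moves the barrier, counted from the reactant at its lowest located minimum, by 0.3 kcal/mol, which counts as about the same.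

B: What about the low modes, handled the other way?

A: That treatment gives a 20.4 kcal/mol barrier in free energy (low modes after Grimme, 1 atm) above the reactant at its lowest located minimum at ωB97M-V/def2-TZVP//B3LYP-D3(BJ)/def2-SVP in the gas phase. Going from electronic energy to free energy (low modes after Grimme, 1 atm) at B3LYP-D3(BJ)/def2-SVP in the gas phase moves the barrier, counted from the reactant at its lowest located minimum, by 0.1 kcal/mol, which counts as about the same.

B: And the standard state?

A: Taken to the other standard state, the harmonic treatment gives a 20.6 kcal/mol barrier in free energy (harmonic, 1 M) above the reactant at its lowest located minimum at ωB97M-V/def2-TZVP//B3LYP-D3(BJ)/def2-SVP in the gas phase. The low-mode treatment there gives a 20.4 kcal/mol barrier in free energy (low modes after Grimme, 1 M) above the reactant at its lowest located minimum at ωB97M-V/def2-TZVP//B3LYP-D3(BJ)/def2-SVP in the gas phase.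

B: Every one of those rests on the same optimised structures. What do other methods give on those structures?

A: The barrier in electronic energy above the reactant at its lowest located minimum in the gas phase, always with the saddle point and the minima on both sides as optimised at B3LYP-D3(BJ)/def2-SVP, comes to 20.7 kcal/mol at B3LYP-D3(BJ)/def2-SVP, 20.6 kcal/mol at B3LYP-D3(BJ)/def2-TZVP, 21.2 kcal/mol at ωB97X-D/6-311+G(d,p) and 20.3 kcal/mol at ωB97M-V/def2-TZVP.

B: How does each compare with the method that supplied the geometries?

A: In electronic energy in the gas phase, the change from B3LYP-D3(BJ)/def2-SVP to B3LYP-D3(BJ)/def2-TZVP//B3LYP-D3(BJ)/def2-SVP moves the barrier, counted from the reactant at its lowest located minimum, by 0.1 kcal/mol, which counts as about the same. For the other functional, in electronic energy in the gas phase, the change from B3LYP-D3(BJ)/def2-SVP to ωB97X-D/6-311+G(d,p)//B3LYP-D3(BJ)/def2-SVP moves the barrier, counted from the reactant at its lowest located minimum, by 0.5 kcal/mol, which counts as about the same.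

B: That leaves the second question. Where does the step lead?

A: The step has a -3.5 kcal/mol reaction energy in electronic energy between the minima at the two ends of the path at ωB97M-V/def2-TZVP//B3LYP-D3(BJ)/def2-SVP in the gas phase.

B: The step also shows a 2.3 kcal/mol reaction energy in electronic energy between the minima at the two ends of the path at B3LYP-D3(BJ)/def2-SVP in the gas phase.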